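In the reactant `C=[C:8](C(C)=[C:9]=[NH:3])[CH2:7][OH:4]`, C8 is an alkene carbon that carries a terminal methylene group and a hydroxymethyl group, whose carbon is C7, whose oxygen is O4 and whose hydroxyl hydrogen is H4. The remaining substituent on C8 is an unlabelled carbon that bears a methyl group and is double-bonded to C9. C9 is double-bonded on both sides: its other double bond runs to N3, which carries one hydrogen, and this end of the molecule is a ketenimine. C9 bears no hydrogen, C8 bears none, and C7 carries two. O4 and N3 stand at the two ends of the chain that runs through C7, C8, the methyl-bearing carbon and C9. The step as drawn is `C=[C:8](C(C)=[C:9]=[NH:3])[CH2:7][OH:4]>>[O:4]=[CH2:7].C=[C:8]1C(C)=[C:9]1[NH2:3]`. What is called its class here: steps of two public data sets, computed anew, whose bonds form, break and change in order between the same elements and in the same pattern as this one's.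

Two bonds form and two break. C8-C9 forms between the two carbons that share the methyl-bearing carbon as their neighbour. C7-C8 breaks, and this detaches the hydroxymethyl carbon from the carbon skeleton. O4-H4 breaks, and N3-H4 forms, with the hydroxyl hydrogen passing to the nitrogen. C7-O4 rises to a double bond, and N3-C9 drops to a single bond. At the saddle point the reacting atoms H4, O4, C7, C8, C9 and N3 form a ring of six atoms. The unit that leaves is formaldehyde, `C=O`. The other product, `C=[C:8]1C(C)=[C:9]1[NH2:3]`, is a methylenecyclopropene: its new feature is the three-membered ring of C8, C9 and the methyl-bearing carbon, and C9 now bears an amino group.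

Electronic energies in the gas phase, barriers from the minimum at the reactant end of the path; both levels on geometries from B3LYP-D3(BJ)/def2-SVP. Between B3LYP/def2-SVP and B3LYP-D3(BJ)/def2-SVP this step's barrier moves by +0.2 kcal/mol: from 74.3 kcal/mol to 74.5 kcal/mol. The 31 steps of its class computed alike show -0.7 kcal/mol in the median for that change, eight of ten between -1.4 kcal/mol and +0.1 kcal/mol: this step lies over the upper end of that span. The barrier at B3LYP/def2-SVP with the class's median added came within 0.8 kcal/mol of the barrier at B3LYP-D3(BJ)/def2-SVP in eight of ten or more of these steps: allow for as much on a next step of the class. For this step the sum did not come within the allowance: 73.6 kcal/mol, 0.9 kcal/mol from its barrier at B3LYP-D3(BJ)/def2-SVP; with nothing added the two barriers lie 0.2 kcal/mol apart; this step is itself among the 31 steps counted.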